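What has to be known before any hydrogen moves? The identities of the two molecules, to begin with: partner A is `CO/C=[C:4](/[O-:7])[NH2+:2]OC`, which bears N2, H2, C4 and O7, and partner B is `[OH2:5]`, which bears H5 and O5. Their frontier orbitals are the opening evidence, and partner A has the HOMO of partner A at -5.3 eV at B3LYP-D3(BJ)/ma-def2-SVP (with p functions on hydrogen) beside the LUMO of partner A at -0.1 eV at B3LYP-D3(BJ)/ma-def2-SVP (with p functions on hydrogen). Partner B has the HOMO of partner B at -8.8 eV at B3LYP-D3(BJ)/ma-def2-SVP (with p functions on hydrogen) beside the LUMO of partner B at 1.2 eV at B3LYP-D3(BJ)/ma-def2-SVP (with p functions on hydrogen). Which pairing of filled and empty orbitals is the closer one? The gap from the HOMO of partner A to the LUMO of partner B at B3LYP-D3(BJ)/ma-def2-SVP (with p functions on hydrogen), 6.5 eV, is smaller than the gap from the HOMO of partner B to the LUMO of partner A at B3LYP-D3(BJ)/ma-def2-SVP (with p functions on hydrogen), 8.7 eV. A gap says nothing yet about what actually moves, so the step itself has to be read.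

As drawn, it is `CO/C=[C:4](\[NH2+:2]OC)[O-:7].[OH2:5]>>CO/C=[C:4](\[NH:2]OC)[OH:7].[OH2:5]`.

The step drawn here, read from left to right, is a proton transfer step of an addition of a nitrogen nucleophile to a heterocumulene (the proton moves in the zwitterion over one relay molecule).

N2 carries a positive formal charge, a methoxy group and two hydrogens, one of them H2. O7 sits on C4 and carries a negative formal charge. C4 is double-bonded to a carbon with a second methoxy group. The drawing demands four changes: H2-O5 and O7-H5 form, while H2-N2 and O5-H5 break. Do the two hydrogens travel in one motion? How far has each bond come at the saddle point? Which partner gives electrons?

Lengths are the plainest test. The path starts with H2-N2 measuring 1.04 Å at the reactant end of the path and O5-H5 measuring 0.99 Å. The saddle point shows lengths of 1.37 Å for H2-O5 and 1.19 Å for O7-H5 and 1.18 Å for H2-N2 and 1.25 Å for O5-H5 at the transition state.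

Lengths alone leave progress unquantified, and for that the sceptic needs bond orders: the charges are IAO charges and the bond orders are of Wiberg's kind, in the IAO basis, at B3LYP-D3(BJ)/ma-def2-SVP (with p functions on hydrogen). Take H2 on its way from nitrogen to water: H2-O5 stands at 34% of its change in bond order at the transition state, and H2-N2 stands at 32% of its change in bond order. Along the path H2-O5 and H2-N2 change together. Now H5 on its way from water to oxygen: O5-H5 stands at 51% of its change in bond order at the transition state, and O7-H5 stands at 53% of its change in bond order. Along the path O7-H5 and O5-H5 change together. Does the path pause anywhere? The path has a single stage. Where does the saddle point lie between the two ends? The transition state is central, and the four forming and breaking bonds have made 42% of their change in bond order on average at the transition state.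

The question of electrons has a direct answer: partner A has given up 0.11 e of charge at the transition state, and partner B has taken up 0.11 e of charge at the transition state.

Energies come next, and their convention has to be fixed. The setting, unless another is named: electronic energy, ωB97M-V/def2-TZVP//B3LYP-D3(BJ)/ma-def2-SVP (with p functions on hydrogen), a conductor-like polarizable continuum model of water, with a barrier measured from the separated molecules; the geometries were optimised in that medium too.

What does it cost to bend each partner into shape? The electronic distortion energy of partner B at B3LYP-D3(BJ)/ma-def2-SVP (with p functions on hydrogen) in a conductor-like polarizable continuum model of water, 28.0 kcal/mol, is larger than that of partner A, 13.1 kcal/mol. Against that stands an electronic interaction energy of -41.0 kcal/mol between the two distorted partners at the transition state at B3LYP-D3(BJ)/ma-def2-SVP (with p functions on hydrogen) in a conductor-like polarizable continuum model of water.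

How high is the climb? The calculation gives a 1.3 kcal/mol barrier at ωB97M-V/def2-TZVP//B3LYP-D3(BJ)/ma-def2-SVP (with p functions on hydrogen) in a conductor-like polarizable continuum model of water, in electronic energy, above the separated molecules. A second reference point gives an 8.8 kcal/mol barrier at ωB97M-V/def2-TZVP//B3LYP-D3(BJ)/ma-def2-SVP (with p functions on hydrogen) in a conductor-like polarizable continuum model of water, in electronic energy, above the complex of the two partners.

Where does the step end? It closes with a reaction energy of -11.7 kcal/mol at ωB97M-V/def2-TZVP//B3LYP-D3(BJ)/ma-def2-SVP (with p functions on hydrogen) in a conductor-like polarizable continuum model of water, in electronic energy, between the separate, relaxed molecules of the two sides.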